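The azide `C=CC[N:4]=[N+:9]=[N-:2]` carries an allyl group on N4, and the alkyne `FC(F)[C:5]#[CH:8]` carries a difluoromethyl group on C5 and a hydrogen on C8. With labels on the reacting atoms, the whole step reads `C=CC[N:4]=[N+:9]=[N-:2].FC(F)[C:5]#[CH:8]>>C=CC[n:4]1[n:9][n:2][c:5](C(F)F)[cH:8]1`.

The step drawn here, read from left to right, is a 1,3-dipolar cycloaddition of an azide to an alkyne.

The azide is an open chain of three nitrogen atoms, N4, N9 and N2, with N4 at the allyl end. It is drawn with two double bonds, N4-N9 and N9-N2, a positive formal charge on the central N9 and a negative formal charge on the terminal N2. The alkyne is terminal, and its triple bond joins C5 to C8. The product `C=CC[n:4]1[cH:8][c:5](C(F)F)[n:2][n:9]1` is one neutral molecule, a triazole: a five-membered ring of three adjacent nitrogen atoms and two adjacent carbon atoms, drawn with no formal charges. Two bonds form. N4-C8 joins the allyl-bearing nitrogen to the hydrogen-bearing carbon, and N2-C5 joins the terminal nitrogen to the carbon with the difluoromethyl group. No pair of bonded atoms comes apart in the drawing. N4-N9, N9-N2 and C8-C5 are all ring bonds of the triazole. The two substituents of the ring stand on N4 and C5, with C8 between them.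

Throughout this class two molecules become one; geometries, harmonic frequencies and energies are all computed at B3LYP-D3(BJ)/def2-SVP in the gas phase; for both reaction energies the reactant side's energy is taken off the product side's: a difference between the separate, relaxed molecules of the two sides. The correction of this step is +4.9 kcal/mol: its reaction energy is -80.1 kcal/mol in electronic energy and -75.2 kcal/mol with zero-point energy. Every vibration keeps some energy even at absolute zero, its zero-point energy; where two molecules join, part of their translation and rotation turns into new vibrations, which add to the product side's zero-point energy. Across all classes, over 22,029 computed steps in which two molecules become one (none larger than 28 non-hydrogen atoms), the median correction is +4.5 kcal/mol, four in five from +3.4 kcal/mol to +5.6 kcal/mol; where no class is known, add 4.5 kcal/mol to the electronic reaction energy and keep a margin of 1.1 kcal/mol. That margin comes from the classes counted, most of them cycloadditions, and holds less often outside them. Within the class, over 427 counted steps, the correction has its median at +4.9 kcal/mol; +4.3 kcal/mol to +5.3 kcal/mol holds four of five; the step told here stands inside that range. The reaction energy with zero-point energy of a further step of this class is estimated by its electronic reaction energy plus 4.9 kcal/mol, the margin being 0.6 kcal/mol (how far that range reaches from its median); the two margins come from how far the corrections scatter; the error of the level itself is in neither. For this step the count of molecules alone leads to -75.6 kcal/mol, the calculation to -75.2 kcal/mol: a gap of 0.4 kcal/mol, inside the count's margin of 1.1 kcal/mol. With the class's median, -80.1 kcal/mol plus 4.9 kcal/mol, the estimate for this step, -75.2 kcal/mol, meets the computed value to the tenth; the nearer estimate is the class's.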